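Let us read the bonds that change off the structures: `C[C:4](C[CH:3](N)[CH:8]=[CH2:9])=[O:6]>>C[C:4]1([OH:6])C[CH:3]1N.[CH:9]#[CH:8]`. As drawn, we have an open-chain methyl ketone with an amino group and a vinyl group on the same carbon, and on the right an aminocyclopropanol beside ethyne. C3-C4 forms and O6-H9 forms; C3-C8 breaks and C9-H9 breaks. One remark on the far side, where the ring compound and ethyne are both present: where the path ends, the product molecules lie side by side in one complex.

In e, and in the order reactant end of the path, transition state, product end, the named atoms bear these IAO charges, at B3LYP-D3(BJ)/def2-SVP: C3 0.02, -0.04, -0.05; C8 -0.13, -0.15, -0.19; C9 -0.29, -0.34, -0.19; H9 0.15, 0.27, 0.34; O6 -0.41, -0.47, -0.53; C4 0.39, 0.29, 0.22. C4 is the carbonyl carbon of the ketone, with a methyl group, a methylene group and O6 around it, and among the named atoms C4 has become more negative by 0.10 e on the way to the transition state, more than any other. H9 is a terminal hydrogen of the vinyl group, bonded to C9 on the left of the drawing and to O6 on the right, and on the way to the transition state H9 has become more positive by 0.12 e: the largest such shift among the named atoms.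

Again reactant end, transition state, product end of the path: the Wiberg orders (IAO basis, at B3LYP-D3(BJ)/def2-SVP) of the bonds that change: C3-C4 0.01, 0.46, 0.92; O6-H9 0.01, 0.51, 0.85; C3-C8 1.01, 0.31, 0.00; C9-H9 0.94, 0.36, 0.01; C8-C9 1.98, 2.42, 2.96; C4-O6 1.86, 1.27, 0.98. C3 is the carbon that bears the amino group; in the drawing it gives up its vinyl group and closes the three-membered ring onto the carbonyl carbon, and of the bonds that form or break, C3-C8, which breaks, has come furthest at the transition state, 69% of its change in bond order, and C3-C4, which forms, least, 50%. The synchronicity at the transition state is 0.94: it is counted only over the bonds that form or break (C3-C4, O6-H9, C3-C8 and C9-H9), not over those that only change their order, and 1 would mean that all of them have gone through the same share of their change in bond order. Added up over the changing bonds that end at one atom, the Wiberg orders at the reactant end of the path, at the transition state and at the product end come to: C4 (C3-C4 and C4-O6): 1.87, 1.73, 1.90, lowest at the transition state; H9 (O6-H9 and C9-H9): 0.95, 0.87, 0.86, the same within 0.10 at all three. For this exchange of a vinyl hydrogen and a ring carbon across the ketone, our calculation comes out with a 99.0 kcal/mol barrier in electronic energy above the minimum at the reactant end of the path at ωB97M-V/def2-TZVP//B3LYP-D3(BJ)/def2-SVP in the gas phase.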